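`F/[CH:8]=[CH:6]/[CH:5]=[CH2:1].O=C/[CH:3]=[CH:2]/Cl`

Question: which bonds are new on the product side of this step, which are gone, and what stands at the atoms that carry them?

The drawing puts fluorine on C8, a formyl group on C3 and chlorine on C2, while C1 is a methylene end: `F/[CH:8]=[CH:6]/[CH:5]=[CH2:1].O=C/[CH:3]=[CH:2]/Cl>>O=C[C@H:3]1[C@H:8](F)[CH:6]=[CH:5][CH2:1][C@@H:2]1Cl`. As drawn, from left to right, this step is a Diels-Alder reaction.

Two open-chain molecules stand on the left. One, `[CH2:1]=[CH:5]/[CH:6]=[CH:8]/F`, is a chain of four carbons running C8, C6, C5, C1, with the double bonds C6-C8 and C1-C5 on either side of the single bond C5-C6. The other, `O=C/[CH:3]=[CH:2]/Cl`, has one carbon-carbon double bond, C2-C3, and the carbon-oxygen double bond of its formyl group. One molecule stands on the right, `O=C[C@H:3]1[C@H:8](F)[CH:6]=[CH:5][CH2:1][C@@H:2]1Cl`: a ring of six carbons running C3, C8, C6, C5, C1, C2.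

Two bonds form. C1-C2 is a new bond that links the methylene end to the carbon bearing chlorine; C8-C3 is a new bond that links the carbon bearing fluorine to the carbon bearing the formyl group. What is gone are three carbon-carbon double bonds: C2-C3, C6-C8 and C1-C5 each drops to a single bond. C5-C6 rises to a double bond. On the product side C2, C3 and C8 are drawn as stereocentres, each with one hydrogen.

Both reaction energies are taken between the separate, relaxed molecules of the two sides, the reactant side's energy being taken off the product side's; throughout this class two molecules become one; everything here is at B3LYP-D3(BJ)/def2-SVP in the gas phase, the geometries and harmonic frequencies too; free energies are for ideal gases at 298.15 K, each species at 1 atm. This step's reaction energy is -43.8 kcal/mol in electronic energy and -25.1 kcal/mol in free energy: a correction of +18.7 kcal/mol. Two molecules end as one, so free motion has turned into vibration: the entropy term alone comes to +14.9 kcal/mol; beside the entropy term stands +3.8 kcal/mol of zero-point energy and thermal enthalpy. Whatever the class, over 22,021 computed steps in which two molecules become one, the largest with 28 non-hydrogen atoms, the corrections have their median at +18.1 kcal/mol; +16.1 kcal/mol to +19.7 kcal/mol holds four in five; so a step of no known class is estimated by its electronic reaction energy plus 18.1 kcal/mol, with 2.0 kcal/mol as the margin. The margin is too narrow for some kinds of joining, though, whose correction is only about 15 kcal/mol. Within the class, over 4,078 counted steps, the correction has its median at +18.9 kcal/mol; +17.3 kcal/mol to +19.7 kcal/mol holds four of five; the step told here stands inside that range. The finer rule puts the reaction energy in free energy of a further step of the class at its electronic reaction energy plus 18.9 kcal/mol, margin 1.6 kcal/mol, that range's farthest reach from its median; both margins are on the correction between the two kinds of energy, neither on the level's own error. Worked on this step, the rule by the count of molecules gives -25.7 kcal/mol; computed: -25.1 kcal/mol; 0.6 kcal/mol apart, inside the count's margin of 2.0 kcal/mol. By the class's median, -43.8 kcal/mol plus 18.9 kcal/mol, the estimate for this step is -24.9 kcal/mol: a gap of 0.2 kcal/mol to the computed -25.1 kcal/mol, inside the class's margin of 1.6 kcal/mol; the nearer estimate is the class's.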